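`FC(F)[CH2:4][OH:1].C[CH:8]=[O:3]>>FC(F)[CH:4]=[O:1].C[CH2:8][OH:3]`

`Brc1ccc([CH2:4][OH:1])cc1.C[CH:8]=[O:3]>>Brc1ccc([CH:4]=[O:1])cc1.C[CH2:8][OH:3]`

One class holds both reactions shown: taken from left to right as drawn, either one is an uncatalysed transfer of two hydrogens from an alcohol to a carbonyl group.

The single change between the two reactions is the group on C4: a difluoromethyl group in the difluoromethyl member, a 4-bromophenyl group in the 4-bromophenyl member. Left-hand side, in each member: an alcohol and acetaldehyde. In the alcohol, C4 carries O1 and H4, and O1 carries H1; in acetaldehyde, C8 is double-bonded to O3. Right-hand side, in each member: an aldehyde and ethanol. The aldehyde has C4 as its carbonyl carbon, and in ethanol C8 carries the former H4 and O3 carries the former H1. For both members, the right-hand side has two new bonds, H4-C8 and H1-O3. Two bonds of the left-hand side are gone, H4-C4 and O1-H1. C4-O1 rises to a double bond, and C8-O3 drops to a single bond. On both sides of each reaction, the changed group is bonded directly to C4, an atom whose bonds change. In the difluoromethyl member, the two fluorine atoms stand next to C4, on the carbon bonded to it. In the 4-bromophenyl member, a ring carbon is bonded to C4, and the bromine stands further off, para to that ring carbon.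

The structures of reactants and products were optimised once, at B3LYP-D3(BJ)/def2-SVP, and both levels use them; reaction energies are ranked with their signs, the more negative being the lower, and not ranked at 1.0 kcal/mol or less apart; what is compared throughout is the electronic reaction energy in the gas phase; one definition serves both members: right-hand side less left-hand side, taken between the separate, relaxed molecules of the two sides.

For the reaction energy at B3LYP/def2-SVP the calculation returns 9.4 kcal/mol for the difluoromethyl member and -3.4 kcal/mol for the 4-bromophenyl member; the difference comes to 12.8 kcal/mol, and the lower value belongs to the 4-bromophenyl member.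

At B3LYP-D3(BJ)/def2-SVP the difluoromethyl member shows a reaction energy of 9.4 kcal/mol, the 4-bromophenyl member one of -3.2 kcal/mol: the 4-bromophenyl member is lower in reaction energy by 12.6 kcal/mol.

On paper, the 4-bromophenyl member's reaction forwards and the difluoromethyl member's backwards add up to an exchange, whose energy is the 4-bromophenyl member's reaction energy less the difluoromethyl member's.

From B3LYP/def2-SVP to B3LYP-D3(BJ)/def2-SVP, 0.0 kcal/mol is the shift of the difluoromethyl member's reaction energy and +0.2 kcal/mol that of the 4-bromophenyl member's; the difference was -12.8 kcal/mol and becomes -12.6 kcal/mol: a change of 0.2 kcal/mol.

The count for this class covers 249 pairs built from 225 reactions: one reaction energy shifts by 0.6 kcal/mol and a pair's difference by 0.2 kcal/mol (median sizes); in eight pairs out of ten the difference changes by 0.4 kcal/mol at most; a lower member is named at B3LYP/def2-SVP in 162 pairs; at B3LYP-D3(BJ)/def2-SVP that member stays lower in 152, gives way in none, and the call is too close in 10; that count includes this pair.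

Looking ahead to the next pair of this class, take the difference as it stands at B3LYP/def2-SVP and use that value at B3LYP-D3(BJ)/def2-SVP: eight pairs out of ten stay within 0.4 kcal/mol; the lower member stays the lower in 152 of 162 pairs that can be ranked; for a single reaction energy the median shift is 0.6 kcal/mol, two times the difference's 0.2 kcal/mol or more; the counts compare one setting with the other and give no verdict on either level.

The rule, applied to this pair, misses by 0.2 kcal/mol, within the 0.4 kcal/mol allowed; the 4-bromophenyl member stays the lower member, at B3LYP/def2-SVP and at B3LYP-D3(BJ)/def2-SVP.

How often such an estimate holds was counted on some computed cases of the class; for further cases it may hold less often.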